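Read the groups off the drawing, `C[C@:4]12[N:1]=[N:6][C@H:7]([N:2]=[N:9]1)[C:10](C)=[C:11]2CO>>C[c:4]1[n:1][n:6][cH:7][c:10](C)[c:11]1CO.[N:2]#[N:9]`, and start at the two bridgehead carbons: C4 carries a methyl group and C7 a hydrogen. The step drawn here, read from left to right, is a retro-Diels-Alder loss of dinitrogen from the bicyclic adduct of an azine and an alkyne. What is the molecule on the left? It is a bicycle, `C[C:10]1=[C:11](CO)[C@:4]2(C)[N:9]=[N:2][C@H:7]1[N:6]=[N:1]2`, with C4 and C7 joined by three bridges of two atoms each: N1 and N6, N9 and N2, C11 and C10. Each bridge is a double bond. On the carbon bridge, C10 carries a second methyl group, and C11, bonded to C4, carries a hydroxymethyl group. And on the right? You find two molecules. One is `C[c:10]1[cH:7][n:6][n:1][c:4](C)[c:11]1CO`, a six-membered ring of C4, N1, N6, C7, C10 and C11, with its two nitrogens adjacent. The other is `[N:2]#[N:9]`, dinitrogen, built from N2 and N9. Which bonds are gone? C4-N9 and N2-C7 break. Which are new? No new bond joins two atoms that were apart in the bicycle. N9-N2 rises to a triple bond. C4-N1, C4-C11, C7-N6 and C7-C10 gain double-bond character, while N6-N1 and C11-C10 give up theirs. Both levels are run on one set of geometries, from B3LYP-D3(BJ)/def2-SVP; by reaction energy is meant the difference between the separate, relaxed molecules of the two sides; all energies are electronic energies in the gas phase. This step's reaction energy is -62.4 kcal/mol at B3LYP/def2-SVP and -57.3 kcal/mol at B3LYP-D3(BJ)/def2-SVP, a shift of +5.1 kcal/mol. For this class (44 counted steps), the median shift is +5.1 kcal/mol, with eight of ten between +5.0 kcal/mol and +5.3 kcal/mol; among those counted, this step lies inside that span. On a further step of the class, add 5.1 kcal/mol to the value at B3LYP/def2-SVP, and the result estimates that step's reaction energy at B3LYP-D3(BJ)/def2-SVP, usually to within 0.2 kcal/mol (how far that span reaches from its median); the margin is on the shift between the two levels alone, not on how accurate either level is. On this step -62.4 kcal/mol plus 5.1 kcal/mol gives -57.3 kcal/mol, which is the value computed at B3LYP-D3(BJ)/def2-SVP to the tenth.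

How often such an estimate holds was counted on some computed cases of the class; for further cases it may hold less often.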